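What happens in this step, and how high is its barrier from one setting to the next: `COC(=O)[N-:8]/[N+:2](C)=[N:1]/C.c1coc([C:4]#[CH:9])n1>>COC(=O)[N:8]1[N:2](C)[N:1](C)[CH:9]=[C:4]1c1ncco1`?

Start with the ring of five atoms in which the bonds change: at the saddle point it runs from N8 through N2, N1, C9 and C4 back to N8. Three of its atoms are the nitrogen chain of `C/N=[N+](\C)[N-]C(=O)OC`, and two are the carbons of the triple bond in `C#Cc1ncco1`.

Take the chain atom by atom. N2 stands in the middle, carries a methyl group and a formal positive charge, and is drawn with a double bond to N1 and a single bond to N8. N1 carries the other methyl group. N8 carries a formal negative charge and the methoxycarbonyl group. The ends of the chain are N1 and N8.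

Now the partner. C9 is the terminal carbon and holds its hydrogen, and C4 holds the oxazole ring, bound through the ring carbon between oxygen and nitrogen.

Which end goes to which carbon? The product `COC(=O)[N:8]1[C:4](c2ncco2)=[CH:9][N:1](C)[N:2]1C` answers that: N1 is bound to C9 and N8 is bound to C4. So two bonds form, N1-C9 and N8-C4, and each end of the chain takes one carbon of the triple bond. A ring closes, and as drawn it holds three nitrogens and two carbons. N1-N2 drops to a single bond, and C9-C4 drops to a double bond. N2-N8 is drawn single on both sides. Each of the three ring nitrogens ends up with three single bonds and no formal charge, while C9 keeps its hydrogen and C4 its oxazole ring.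

Energies are electronic, at B3LYP-D3(BJ)/def2-SVP; the barrier is counted from the complex of the two partners; each number in a solvent rests on single points at the gas-phase geometries and is set against the gas phase; 0.5 kcal/mol or less counts as about the same. The calculation gives this step a barrier of 14.4 kcal/mol in the gas phase. The conductor-like model lowers the barrier by 0.6 kcal/mol in acetonitrile and lowers it by 0.2 kcal/mol in toluene: the second counts as about the same as in the gas phase. SMD lowers the barrier by 1.4 kcal/mol in acetonitrile and lowers it by 0.6 kcal/mol in toluene. Between the conductor-like model and SMD the barrier differs most for acetonitrile: by 0.8 kcal/mol, SMD's being the lower. The charges are IAO charges. The labelled atoms are, as drawn, the chain nitrogens N8, N2 and N1 and the triple-bond carbons C4 and C9: N1-C9 and N8-C4 form, N1-N2 drops to a single bond, and C9-C4 drops to a double bond. At the transition state the labelled atoms bear 0.19 e less charge, signs aside, than at the reactant end of the path. In every 100 steps computed alike whose labelled atoms bear over 0.10 e less charge, signs aside, at the transition state, acetonitrile in the conductor-like model lowers the barrier in 31, raises it in 34 and leaves it about the same in 35: this step belongs to the 31 with the lower barrier; in SMD acetonitrile lowers this step's barrier.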